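Look at this step with me: `c1ccc(O[C:10]([CH:9]=[C:7]=[O:4])=[O:1])cc1.[CH2:8]=[O:2]>>c1ccc(O[C:10]2=[CH:9][C:7](=[O:4])[O:2][CH2:8][O:1]2)cc1`. Two bonds have to be made, O1-C8 and C7-O2, and no bond breaks outright: nothing leaves, and every atom of both molecules ends up in the one product. As drawn, from left to right, this step is a [4+2] cycloaddition of an alpha-oxoketene with a carbonyl compound to a 1,3-dioxin-4-one.

What are you looking at? The left-hand molecule, `[O:4]=[C:7]=[CH:9][C:10](=[O:1])Oc1ccccc1`, has a chain of three carbons. C10 carries a double bond to O1 and a phenoxy group, and that phenoxy group is the one substituent on the chain. C9 stands next to it and bears one hydrogen. C7 is the ketene carbon, double-bonded to C9 on one side and to O4 on the other, and it bears no hydrogen. The second molecule, `[CH2:8]=[O:2]`, is formaldehyde: C8 carries two hydrogens and a double bond to O2, and nothing else.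

Which atoms take part? Walk along the chain: O1, C10, C9, C7. Those four are one component, and C8 and O2 are the other. O1 bonds to C8, and O2 bonds to C7. The carbon of formaldehyde therefore ends up on the oxygen of the ester carbonyl, and the oxygen of formaldehyde ends up on the ketene carbon.

What becomes of the bonds in between? C8-O2 drops to a single bond. O1-C10 drops to a single bond. C10-C9 rises to a double bond. C9-C7 drops to a single bond. O4 stays on C7 as a carbonyl oxygen.

And the product? Read `[O:4]=[C:7]1[CH:9]=[C:10](Oc2ccccc2)[O:1][CH2:8][O:2]1` around its six-membered ring: C10, C9, C7, O2, C8, O1. C8 is now a methylene group between the two ring oxygens, O1 and O2. C10 keeps its phenoxy group and bears two oxygens, O1 and the phenoxy oxygen, on a ring double bond. C9 keeps its hydrogen. C7 bears O4 and O2.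

Energies are electronic, at B3LYP-D3(BJ)/def2-SVP in the gas phase, counted from the complex of the two partners; how far a bond has come means the share made of its change in Wiberg bond order between the path's two ends. 5.2 kcal/mol is the barrier, -18.4 kcal/mol the reaction energy. At the saddle point O1-C8 measures 2.14 Å (bond order 0.19) and C7-O2 measures 2.01 Å (bond order 0.26). There the two forming bonds have come 23% of their way on the mean; in its class, 91 steps computed alike, the median is 24% and eight of ten lie between 21% and 31%: this step lies inside that span. Halved at the median of their reaction energies, -23.1 kcal/mol, these steps show a median of 23% at the saddle points of the more downhill half and of 27% in the other half: in this class the bonds have come less far at the saddle points of the more downhill steps; this step is of the less downhill half. From class to class: of the 116 classes computed alike, the third whose median reaction energies are the most downhill (-107.7 kcal/mol to -31.9 kcal/mol) has its classes' saddle points at a median of 27%, the middle third 40%, the third at the uphill end (-6.0 kcal/mol to +37.8 kcal/mol) 51%; this step's class, at -23.1 kcal/mol, is of the middle third; for related steps textbooks know this direction, the more downhill the earlier the saddle point, as the Hammond postulate. In this step's class the bonds have come within 7 points of the class's median in eight of ten or more of the steps: so much to allow for on a next step of the class; less far the more downhill that next step is.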